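I start with the ring of atoms in which the bonds change, and for that I need the drawing: `Cl[C:9]1=[CH:5]C[CH:4]=[CH:3]1.C1CC([CH:2]=[O:7])C1>>Cl[C:9]1=[CH:3][C@H:4]2C[C@@H:5]1[C@H:2](C1CCC1)[O:7]2`. At the saddle point the reacting atoms form a ring of six: C5, C9, C3, C4, O7, C2. As drawn, from left to right, this step is a hetero-Diels-Alder reaction of a diene with a heterodienophile.

Now I read the left side. The five-membered ring carries the chlorine on C9. C9 is double-bonded to C5, and C3 is double-bonded to C4. A methylene group joins C4 to C5. The two ends of the diene are C5 and C4. In the other molecule, C2 is double-bonded to O7 and carries the cyclobutyl group.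

Next I read across the arrow. Two bonds form: C5-C2 and C4-O7. C9-C3 rises to a double bond. C5-C9 drops to a single bond. C3-C4 drops to a single bond. C2-O7 drops to a single bond too. With the cyclobutyl group as the reference, the saddle point is exo.

I fix the geometry now. The saddle point and the minima on both sides were optimised at B3LYP-D3(BJ)/def2-SVP. The levels B3LYP/6-31G(d) and ωB97X-D/def2-TZVP are single points on those structures. Two questions stay open. What does going to each of these levels do to the barrier? And how high is the barrier at each level?

I settle the convention before any number. Unless the sentence names something else, read every energy as electronic energy at B3LYP-D3(BJ)/def2-SVP in the gas phase and every barrier as measured from the separated molecules.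

I take the shifts first, and B3LYP/6-31G(d) comes up now. Going from B3LYP-D3(BJ)/def2-SVP to B3LYP/6-31G(d)//B3LYP-D3(BJ)/def2-SVP, in electronic energy in the gas phase, raises the barrier, counted from the separated molecules, by 7.4 kcal/mol. I move on to ωB97X-D/def2-TZVP. Going from B3LYP-D3(BJ)/def2-SVP to ωB97X-D/def2-TZVP//B3LYP-D3(BJ)/def2-SVP, in electronic energy in the gas phase, raises the barrier, counted from the separated molecules, by 5.8 kcal/mol.

Now the barriers themselves, in the same order, with the geometry's own level at the head. The calculation gives a barrier of 16.0 kcal/mol at B3LYP-D3(BJ)/def2-SVP in the gas phase, in electronic energy, above the separated molecules. Next comes a barrier of 23.4 kcal/mol at B3LYP/6-31G(d)//B3LYP-D3(BJ)/def2-SVP in the gas phase, in electronic energy, above the separated molecules. Then I write down a barrier of 21.8 kcal/mol at ωB97X-D/def2-TZVP//B3LYP-D3(BJ)/def2-SVP in the gas phase, in electronic energy, above the separated molecules.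

One question remains: what separates the two ends of the path? The right side is the bicyclic product, `ClC1=C[C@H]2C[C@@H]1[C@H](C1CCC1)O2`. I keep the same order of levels. The step has a -10.4 kcal/mol reaction energy at B3LYP-D3(BJ)/def2-SVP in the gas phase, in electronic energy, between the separate, relaxed molecules of the two sides. Next I note a -3.7 kcal/mol reaction energy at B3LYP/6-31G(d)//B3LYP-D3(BJ)/def2-SVP in the gas phase, in electronic energy, between the separate, relaxed molecules of the two sides. The list closes with a -9.8 kcal/mol reaction energy at ωB97X-D/def2-TZVP//B3LYP-D3(BJ)/def2-SVP in the gas phase, in electronic energy, between the separate, relaxed molecules of the two sides.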